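What changes, atom by atom, when this sulfenic acid meets this alkyne?

Let us read the drawing slowly, beginning with the groups on the reacting atoms: `C[C:6]#[CH:2].FC(F)(F)c1ccc([S:3][OH:9])cc1>>C[C:6](=[CH2:2])[S@:3](c1ccc(C(F)(F)F)cc1)=[O:9]`.

The step drawn here, read from left to right, is a syn addition of a sulfenic acid to an alkyne over five centres, giving the vinyl sulfoxide.

On the left stand two molecules. The alkyne is propyne: C6 bears a methyl group, C2 bears one hydrogen, and the two carbons are joined by the triple bond C2-C6. The partner is the sulfenic acid. Its S3 carries a benzene ring, and that ring has a trifluoromethyl group at the position opposite the sulfur. S3 is also singly bonded to O9, and O9 holds H9.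

On the right stands one molecule, the vinyl sulfoxide. Take the bonds one at a time. C6-S3 forms, joining the sulfur to the methyl-bearing carbon of the alkyne. C2-H9 forms at the other alkyne carbon. O9-H9 breaks, and H9 passes from O9 to C2. C2-C6 is drawn as a double bond on the right.

Now look at each reacting atom in the product. C2 is a methylene end with two hydrogens, the former H9 and its original one. C6 holds the methyl group and S3. S3 holds the benzene ring, C6 and O9, and the drawing gives it a defined configuration. O9 is drawn doubly bonded to the sulfur and carries no hydrogen. The five centres of the addition are C2, C6, S3, O9 and H9.

By reaction energy is meant the difference between the separate, relaxed molecules of the two sides; both levels are run on one set of geometries, from B3LYP-D3(BJ)/def2-SVP; electronic energies in the gas phase are used throughout.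

The reaction energy of this step is -23.8 kcal/mol at B3LYP-D3(BJ)/def2-SVP, -29.9 kcal/mol at B3LYP-D3(BJ)/def2-TZVP, a shift of -6.1 kcal/mol.

Over 289 counted steps of this class, shifts run from -6.6 kcal/mol to -4.5 kcal/mol in eight cases of ten, with a median of -5.9 kcal/mol; among those counted, this step lies inside that span.

As to a further step of the class, take 5.9 kcal/mol off its reaction energy at B3LYP-D3(BJ)/def2-SVP to estimate the one at B3LYP-D3(BJ)/def2-TZVP, give or take 1.4 kcal/mol, as far as that span reaches from the median; what the margin covers is the shift's spread among the counted steps, not the error of either level.

Applied to this step, the rule turns -23.8 kcal/mol into -29.7 kcal/mol (less 5.9 kcal/mol), against -29.9 kcal/mol at B3LYP-D3(BJ)/def2-TZVP, 0.2 kcal/mol away, inside the margin.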